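How high is the barrier of this step, when one saddle point seems to carry several different numbers?

Begin with the drawing, `CC(=O)[C:1](CCC/[CH:6]=[CH:5]/[CH:9]=[CH2:8])=[CH2:4]>>CC(=O)[C@@:1]12CCC[C@@H:6]1[CH:5]=[CH:9][CH2:8][CH2:4]2`, and with what sits on the reacting atoms. C1 carries the acetyl group and a double bond to C4, a methylene end. A chain of three carbons joins C1 to C6. C6 is doubly bonded to C5, C5 is joined to C9, and C9 is doubly bonded to C8, a second methylene end. Two bonds form, C8-C4 and C6-C1. C4-C1, C5-C6 and C8-C9 each drop to a single bond, and C9-C5 rises to a double bond. At the saddle point the ring fusion is cis.

As drawn, from left to right, this step is an intramolecular Diels-Alder reaction.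

From these structures the forecaster reasoned that the acetyl group would help the bonds form. It expected only moderate help from a group on the carbon that would become quaternary. It also expected the short tether to push the barrier up, with the diene pulled into its reactive arrangement. Lost conjugation between the carbonyl and the alkene should add to that climb. For the reaction energy, the forecaster reasoned that exchanging two pi bonds for two sigma bonds would release energy. It expected the fused skeleton and the quaternary centre to pay part of that back.

Now to the calculation: the level is ωB97M-V/def2-TZVP//B3LYP-D3(BJ)/def2-SVP in the gas phase, the energies are given in electronic energy and a barrier is counted from the reactant at its lowest located minimum, unless something else is named. The calculation finds a barrier of 26.7 kcal/mol at ωB97M-V/def2-TZVP//B3LYP-D3(BJ)/def2-SVP in the gas phase, in electronic energy, above the reactant at its lowest located minimum. The blind forecast of 24.0 kcal/mol for the barrier in electronic energy above the reactant at its lowest located minimum at ωB97M-V/def2-TZVP//B3LYP-D3(BJ)/def2-SVP in the gas phase was 2.7 kcal/mol too low.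

That figure is one kind of energy among several. The next kind brings a barrier of 27.5 kcal/mol at ωB97M-V/def2-TZVP//B3LYP-D3(BJ)/def2-SVP in the gas phase, in electronic energy with zero-point energy, above the reactant at its lowest located minimum. Enthalpy comes to a barrier of 26.2 kcal/mol at ωB97M-V/def2-TZVP//B3LYP-D3(BJ)/def2-SVP in the gas phase, in enthalpy, above the reactant at its lowest located minimum. Free energy comes next, with a barrier of 30.9 kcal/mol at ωB97M-V/def2-TZVP//B3LYP-D3(BJ)/def2-SVP in the gas phase, in free energy (harmonic, 1 atm), above the reactant at its lowest located minimum.

The treatment of low modes after Grimme gives each vibration an entropy between that of a harmonic oscillator and that of a free rotor, the softer the vibration the closer to the rotor, while zero-point energy and enthalpy stay harmonic.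

Treated this way, the saddle point has a barrier of 29.6 kcal/mol at ωB97M-V/def2-TZVP//B3LYP-D3(BJ)/def2-SVP in the gas phase, in free energy (low modes after Grimme, 1 atm), above the reactant at its lowest located minimum. For the standard state, the harmonic treatment gives a barrier of 30.9 kcal/mol at ωB97M-V/def2-TZVP//B3LYP-D3(BJ)/def2-SVP in the gas phase, in free energy (harmonic, 1 M), above the reactant at its lowest located minimum, and the low-mode treatment gives a barrier of 29.6 kcal/mol at ωB97M-V/def2-TZVP//B3LYP-D3(BJ)/def2-SVP in the gas phase, in free energy (low modes after Grimme, 1 M), above the reactant at its lowest located minimum.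

The level of theory is the other choice to look at. Keeping the structures of the saddle point and of the minima on both sides as B3LYP-D3(BJ)/def2-SVP gave them, the barrier in electronic energy above the reactant at its lowest located minimum in the gas phase is 21.3 kcal/mol at B3LYP-D3(BJ)/def2-SVP, 21.2 kcal/mol at B3LYP-D3(BJ)/6-31G(d), 24.7 kcal/mol at M06-2X/6-311+G(d,p), 25.4 kcal/mol at ωB97X-D/def2-SVP and 26.7 kcal/mol at ωB97M-V/def2-TZVP. Against the geometry's own level, going from B3LYP-D3(BJ)/def2-SVP to B3LYP-D3(BJ)/6-31G(d)//B3LYP-D3(BJ)/def2-SVP, in electronic energy in the gas phase, moves the barrier, counted from the reactant at its lowest located minimum, by 0.1 kcal/mol: the two values count as about the same. The second comparison is this: going from B3LYP-D3(BJ)/def2-SVP to M06-2X/6-311+G(d,p)//B3LYP-D3(BJ)/def2-SVP, in electronic energy in the gas phase, raises the barrier, counted from the reactant at its lowest located minimum, by 3.4 kcal/mol. Going from B3LYP-D3(BJ)/def2-SVP to ωB97X-D/def2-SVP//B3LYP-D3(BJ)/def2-SVP, in electronic energy in the gas phase, raises the barrier, counted from the reactant at its lowest located minimum, by 4.1 kcal/mol.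

Now for where the step leads. The path ends with a reaction energy of -34.0 kcal/mol at ωB97M-V/def2-TZVP//B3LYP-D3(BJ)/def2-SVP in the gas phase, in electronic energy, between the minima at the two ends of the path. The geometry's own level has a reaction energy of -29.5 kcal/mol at B3LYP-D3(BJ)/def2-SVP in the gas phase, in electronic energy, between the minima at the two ends of the path. The step delivers a reaction energy of -35.6 kcal/mol at ωB97M-V/def2-TZVP//B3LYP-D3(BJ)/def2-SVP in the gas phase, in electronic energy, between the reactant and the product, each at its lowest located minimum. The blind forecast of -35.0 kcal/mol for the reaction energy in electronic energy between the reactant and the product, each at its lowest located minimum at ωB97M-V/def2-TZVP//B3LYP-D3(BJ)/def2-SVP in the gas phase was 0.6 kcal/mol too high, which counts as a hit.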